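Which bonds change when this bicyclic compound gives up carbon dioxide, and what stands on each side of the step?

Read the groups at the reacting atoms straight off the drawing: `COC(=O)[C@@:2]12[C@@](C)(Br)C[C@@H:3]([CH:4]=[CH:9]1)[O:1][C:5]2=O>>COC(=O)[C:2]1=[CH:9][CH:4]=[CH:3]C[C@]1(C)Br.O=[C:5]=[O:1]`.

As drawn, from left to right, this step is a retro-Diels-Alder loss of carbon dioxide from the bicyclic adduct of a 2-pyrone and an alkene.

On the left stands a single molecule with two bridgehead atoms, C2 and C3, joined by three bridges of two atoms each. C2 carries a methyl ester group and no hydrogen, while C3 carries one hydrogen. One bridge is the ring ester: O1 sits on C3, and the carbonyl carbon C5 sits on C2. C5 has a doubly bonded oxygen of its own and single bonds to O1 and C2. A second bridge is the double bond between C4 and C9, and each of these two carbons carries one hydrogen. The third bridge consists of a methylene group on C3 and, on C2, a carbon that bears a methyl group and a bromine atom.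

On the right stand two separate molecules. One is carbon dioxide, built from C5, O1 and the carbonyl oxygen. The other is a ring of six carbons with two double bonds.

Two bonds break, C2-C5 and C3-O1. No pair of atoms that is apart on the left is joined on the right. C2-C9 rises to a double bond, and C4-C3 rises to a double bond. C9-C4 drops to a single bond. O1-C5 rises to a double bond, which gives C5 a double bond to each of its two oxygens.

The comparison is of electronic energies in the gas phase; one set of geometries, optimised at B3LYP-D3(BJ)/def2-SVP, serves both levels; by reaction energy is meant the difference between the separate, relaxed molecules of the two sides.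

The reaction energy of this step is -11.8 kcal/mol at B3LYP-D3(BJ)/def2-SVP, -8.7 kcal/mol at ωB97M-V/def2-TZVP, a shift of +3.1 kcal/mol.

In this class, with 384 steps counted, the shift has a median of +1.5 kcal/mol, eight of ten from +0.7 kcal/mol to +2.7 kcal/mol; among those counted, this step lies over that span.

Given a further step of the class, its reaction energy at B3LYP-D3(BJ)/def2-SVP plus 1.5 kcal/mol stands for the one at ωB97M-V/def2-TZVP, with a margin of 1.2 kcal/mol (how far that span reaches from its median); what the margin covers is the shift's spread among the counted steps, not the error of either level.

Worked on this step, -11.8 kcal/mol plus 1.5 kcal/mol makes -10.3 kcal/mol; the value computed at ωB97M-V/def2-TZVP is -8.7 kcal/mol, a gap of 1.6 kcal/mol, outside the margin.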